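How does this sultine come apart, and how high is the barrier to it?

Start from the drawing: `CO[C:9]1=[CH:7][CH2:6][O:5][S@@:8](=O)[CH2:2]1>>CO[C:9]([CH:7]=[CH2:6])=[CH2:2].O=[S:8]=[O:5]`.

The step drawn here, read from left to right, is a retro-hetero-Diels-Alder loss of sulfur dioxide from a sultine to a diene.

The reactant is a six-membered ring of C2, S8, O5, C6, C7 and C9. S8 carries a further oxygen outside the ring, and O5 links it to C6. A methoxy group sits on C9, which is doubly bonded to C7. C2 is a methylene carbon between S8 and C9, C6 a methylene carbon between O5 and C7, and C7 bears one hydrogen. Two bonds break: C2-S8 and C6-O5. C9-C7 drops to a single bond, while C2-C9 and C7-C6 each rise to a double bond. In the diene, C2 and C6 are methylene ends. O5-S8 rises to a double bond, and S8 leaves as sulfur dioxide.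

The two barriers are taken from the reactant at its lowest located minimum; one level serves throughout, B3LYP-D3(BJ)/def2-SVP in the gas phase, for geometries and harmonic frequencies too; in this class one molecule passes through the saddle point. The path computed for this step runs through the exo saddle point, though the endo one is lower in energy.

The zero-point energy is the vibrational energy left at absolute zero; the saddle point's share less the starting point's is added to the electronic barrier.

This step's barrier: 19.8 kcal/mol in electronic energy, 18.0 kcal/mol with zero-point energy; the correction is -1.8 kcal/mol.

Four in five of 324 counted steps of the class show a correction from -1.9 kcal/mol to -1.5 kcal/mol, median -1.7 kcal/mol; this step's correction lies inside that range.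

A margin of 0.2 kcal/mol around the electronic barrier less 1.7 kcal/mol took in at least four in five of these steps: keep it for a further step.

19.8 kcal/mol less 1.7 kcal/mol leaves 18.1 kcal/mol; computed: 18.0 kcal/mol; the gap, 0.1 kcal/mol, lies inside the margin.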